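`COC(=O)[N:8]=[N+:7]=[N-:2].O=C[CH:1]=[CH2:4]>>COC(=O)[N:8]1[N:7]=[N:2][C@@H:1](C=O)[CH2:4]1`

`COC(=O)[N:8]=[N+:7]=[N-:2].C1CC([CH:1]=[CH2:4])C1>>COC(=O)[N:8]1[N:7]=[N:2][C@H:1](C2CCC2)[CH2:4]1`

The two reactions drawn here belong to one class: read from left to right, each is a 1,3-dipolar cycloaddition of an azide to an alkene.

The azide is the same in both reactions: a chain of three nitrogens, N8, N7 and N2, with a methoxycarbonyl group on N8. The alkene is a terminal one in both, with C4 as its bare methylene end and C1 as the inner carbon, which carries one hydrogen and one substituent. The bond-making is shared as well by the formyl member and the cyclobutyl member. N8-C4 forms and N2-C1 forms in the same step, so the two ends of the azide chain close across the alkene. C4-C1 drops to a single bond, and N8-N7 drops to a single bond. No bond is drawn as breaking outright.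

The one change is the group on C1. In the formyl member, C1 carries an aldehyde group, which makes the alkene acrolein. In the cyclobutyl member, C1 carries a saturated ring of four carbons, attached through one ring carbon. Either way, the group sits directly on a reacting atom, the carbon that takes up the new bond to N2.

Each product is a triazoline, a ring of five atoms running N8, N7, N2, C1, C4, with a double bond between N7 and N2. N8 still bears the methoxycarbonyl group, C4 is a ring methylene, and C1 bears a hydrogen and the formyl or cyclobutyl group.

No structure is optimised anew for the other kind of energy: geometries and harmonic frequencies are those of B3LYP-D3(BJ)/def2-SVP; which barrier is the lower is said only for gaps over 1.0 kcal/mol; the barriers are given at B3LYP-D3(BJ)/def2-SVP, in the gas phase, all of them; the two barriers have the same kind of zero: the separated molecules; 298.15 K and 1 atm, ideal gas, are the conditions of the free energies; the free energy, unlike the electronic energy, counts that two separate molecules give up free motion to reach one saddle point.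

The barriers in electronic energy are 11.2 kcal/mol for the formyl member and 13.2 kcal/mol for the cyclobutyl member; between the two lies a gap of 2.0 kcal/mol, the formyl member being the lower.

The formyl member's barrier stands at 24.3 kcal/mol and the cyclobutyl member's at 26.2 kcal/mol in free energy, a gap of 1.9 kcal/mol with the formyl member as the lower.

The barriers move by +13.1 kcal/mol for the formyl member and by +13.0 kcal/mol for the cyclobutyl member between electronic energy and free energy; the gap between the two, counted as the cyclobutyl member's barrier less the formyl member's, changes from +2.0 kcal/mol to +1.9 kcal/mol, by 0.1 kcal/mol.

With 490 pairs of 505 reactions of this class counted, a barrier's move has a median size of 13.8 kcal/mol, a gap's move one of 0.5 kcal/mol, and eight of ten gaps move by no more than 1.0 kcal/mol; where the gap is called in electronic energy, in 278 pairs, the order holds in free energy in 222, turns in none and is too close to call in 56; the count takes in this pair too.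

Where a further pair of the class comes in, the estimate of the gap in free energy is the gap in electronic energy, to within 1.0 kcal/mol in eight cases of ten; the barriers themselves move at least twice as far: 13.8 kcal/mol in the median against 0.5 kcal/mol; the 1.0 kcal/mol comes from the spread of the gaps' moves and says nothing of the error of the harmonic treatment.

The gap of this pair moves by 0.1 kcal/mol, which lies within the 1.0 kcal/mol that covers eight cases of ten; the order of the two holds, with the formyl member the lower in electronic energy as in free energy.

How often such an estimate holds was counted on some computed cases of the class; for further cases it may hold less often.

The electronic barriers are better taken from ωB97M-V/def2-TZVP, which on the same geometries gives 18.6 kcal/mol for the formyl member and 20.5 kcal/mol for the cyclobutyl member.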